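`CC(C)[C:8](C)=[O:7].O=[CH:9][NH2:4]`

Start with the ring, class. At the saddle point the reacting atoms form a ring of six atoms: C8, O7, H4, N4, C9 and H9. You can trace it yourself from the two molecules. The ketone `CC(C)[C:8](C)=[O:7]` brings the carbonyl pair C8 and O7. The amide `O=[CH:9][NH2:4]` brings C9 with its hydrogen H9, and next to it N4 with its hydrogen H4.

What has to happen inside that ring? Two hydrogens change owner. C9-H9 breaks and C8-H9 forms, which puts H9 on the carbonyl carbon. N4-H4 breaks and O7-H4 forms, which puts H4 on the oxygen. C8-O7 drops to a single bond, and N4-C9 rises to a double bond. The products are the alcohol `CC(C)C(C)O` and `N=C=O`. Written as one line, the step is `CC(C)[C:8](C)=[O:7].O=[CH:9][NH2:4]>>CC(C)[CH:8](C)[OH:7].O=[C:9]=[NH:4]`.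

So much for the drawing. Now the questions you cannot settle by looking. How high is the saddle point above the two separate molecules? How much does that number depend on the level at which you ask? Is the product side above or below the starting side?

A convention comes before any energy: energies are given in electronic energy at B3LYP-D3(BJ)/def2-SVP in the gas phase, unless something else is named, and a barrier is counted from the separated molecules. The saddle point and the minima on both sides were optimised at that level, and every other level you meet below is a single point on those geometries.

For the geometry's own level the calculation finds a 31.2 kcal/mol barrier in electronic energy above the separated molecules at B3LYP-D3(BJ)/def2-SVP in the gas phase. And the two sides of the equation? Here you have a reaction energy in electronic energy between the separate, relaxed molecules of the two sides at B3LYP-D3(BJ)/def2-SVP in the gas phase that comes to 6.5 kcal/mol.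

Now turn to the closest relative by name. The result is a 36.5 kcal/mol barrier in electronic energy above the separated molecules at B3LYP/def2-SVP//B3LYP-D3(BJ)/def2-SVP in the gas phase. Put as a shift, at B3LYP-D3(BJ)/def2-SVP, in electronic energy, the D3(BJ) dispersion term lowers the barrier, counted from the separated molecules, by 5.3 kcal/mol. The accompanying value for the two sides is a reaction energy in electronic energy between the separate, relaxed molecules of the two sides at B3LYP/def2-SVP//B3LYP-D3(BJ)/def2-SVP in the gas phase that comes to 7.3 kcal/mol.

Next in line is the level with a new name and a new basis set. There the computed result is a 38.2 kcal/mol barrier in electronic energy above the separated molecules at M06-2X/def2-TZVP//B3LYP-D3(BJ)/def2-SVP in the gas phase. What is the shift? You can note that in electronic energy in the gas phase, the change from B3LYP-D3(BJ)/def2-SVP to M06-2X/def2-TZVP//B3LYP-D3(BJ)/def2-SVP raises the barrier, counted from the separated molecules, by 7.0 kcal/mol. Beside it stands a reaction energy in electronic energy between the separate, relaxed molecules of the two sides at M06-2X/def2-TZVP//B3LYP-D3(BJ)/def2-SVP in the gas phase that comes to 2.9 kcal/mol.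

One level remains. Its single points yield a 40.2 kcal/mol barrier in electronic energy above the separated molecules at ωB97M-V/def2-TZVP//B3LYP-D3(BJ)/def2-SVP in the gas phase, along with a reaction energy in electronic energy between the separate, relaxed molecules of the two sides at ωB97M-V/def2-TZVP//B3LYP-D3(BJ)/def2-SVP in the gas phase that comes to 4.8 kcal/mol. Write the final shift into your notes: in electronic energy in the gas phase, the change from B3LYP-D3(BJ)/def2-SVP to ωB97M-V/def2-TZVP//B3LYP-D3(BJ)/def2-SVP raises the barrier, counted from the separated molecules, by 9.0 kcal/mol.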